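On the reactant side of `COC/[C:4]([CH:9]=[O:8])=[C:2](\C)[CH3:6]>>COC/[C:4](=[CH:9]/[OH:8])[C:2](C)=[CH2:6]`, the aldehyde carbon C9 with its oxygen O8 sits on C4, which also bears a methoxymethyl group, and C4 is doubly bonded to C2, which carries two methyl groups, one of them C6 with H6 on it. Comparing the two sides, H6-O8 forms and H6-C6 breaks; C6-C2 rises to a double bond, C4-C9 rises to a double bond, C2-C4 drops to a single bond and C9-O8 drops to a single bond.

As drawn, from left to right, this step is a [1,5] sigmatropic shift of hydrogen from a methyl group, cis to the carbonyl group, to the oxygen of an enone or enal, giving a dienol.

The forecaster judged the methoxymethyl group and the second methyl group to give no real assistance. The forecaster reasoned that the carbonyl oxygen was a reasonable hydrogen acceptor and that the methyl group was a poor donor. It reasoned that H6 would have to sit between two heavy atoms on elongated partial bonds, and it expected a barrier of the kind met in other thermal hydrogen shifts in unsaturated chains. The forecaster expected the step to be uphill, since a strong carbon-oxygen double bond would give way to a weaker carbon-carbon double bond and a new H6-O8 bond. The forecaster reasoned that an uphill step would have a transition state resembling the product, so it judged that transition state to be late. The forecaster expected H6-C6 to change before H6-O8, since H6-C6 would have to stretch before H6-O8 gained real strength. The forecaster pictured one passage over a single saddle with no intermediate, so it expected the path to run in one stage.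

The atoms to follow along the path are H6, C6 and O8. Unless something else is named, barriers are counted from the minimum at the reactant end of the path and given in electronic energy, in the gas phase, at B3LYP-D3(BJ)/def2-SVP. By bond order is meant the Wiberg bond order in the IAO basis.

Look at H6 and its two partners, C6 and O8: 25% of the way along the stretch of the path in which the bonds change, the electronic energy at B3LYP-D3(BJ)/def2-SVP in the gas phase lies 16.7 kcal/mol above the minimum at the reactant end of the path; H6-O8 measures 1.56 Å (bond order 0.14), H6-C6 measures 1.14 Å (0.76).

How high is the saddle point? A second calculation assigns it a 28.3 kcal/mol barrier at ωB97M-V/def2-TZVP//B3LYP-D3(BJ)/def2-SVP in the gas phase, in electronic energy, above the minimum at the reactant end of the path. The path itself has a 25.3 kcal/mol barrier at B3LYP-D3(BJ)/def2-SVP in the gas phase, in electronic energy, above the minimum at the reactant end of the path. The blind forecast of 37.0 kcal/mol for the barrier in electronic energy above the minimum at the reactant end of the path at B3LYP-D3(BJ)/def2-SVP in the gas phase proved 11.7 kcal/mol too high.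

Where does the transition state lie? The transition state comes at 44% of the stretch of the path in which the bonds change. The blind forecast that the transition state would be late does not hold: early or late is judged here by the bond orders: on average the two forming and breaking bonds have come 53% of their way at the transition state (early under 40%, late over 60%), which makes it central; the place on the way, in per cent of the stretch, is a second measure.

Do H6-C6 and H6-O8 change together or one after the other? At the transition state, H6-C6 and H6-O8 are about equally far along. H6-C6 reaches half of its change at 42% of the stretch of the path in which the bonds change, and H6-O8 reaches half of its change at 44% of that stretch. The blind forecast that H6-C6 would change before H6-O8 along the path stays open: the calculation does not settle it.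

For the profile as a whole, the forecast that the path would run in one stage holds: the path runs in one stage.

Take H6-O8 and H6-C6 once more: 96% of the way along the stretch of the path in which the bonds change, the electronic energy at B3LYP-D3(BJ)/def2-SVP in the gas phase lies 12.7 kcal/mol above the minimum at the reactant end of the path; H6-O8 measures 0.98 Å (bond order 0.76), H6-C6 measures 1.89 Å (0.07). The path goes on beyond the point at 96% of that stretch: the energy there is still 4.1 kcal/mol above the minimum at the product end of the path. The calculation gives an 8.6 kcal/mol reaction energy at B3LYP-D3(BJ)/def2-SVP in the gas phase, in electronic energy, between the minima at the two ends of the path.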